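`C[N:4]=[CH2:2].C=C(C)[CH:3](C)[NH2:5]`

On the imine side a methyl group sits on N4 and C2 is a bare methylene end; on the amine side C3 bears a methyl group, an isopropenyl group, H3 and the amino nitrogen N5. The step as drawn is `C[N:4]=[CH2:2].C=C(C)[CH:3](C)[NH2:5]>>[H]/[N:5]=[C:3](/C)C(=C)C.C[NH:4][CH3:2]`. What changes in this step is this: a carbon-hydrogen bond forms, a hydrogen-nitrogen bond forms, a carbon-hydrogen bond breaks, a hydrogen-nitrogen bond breaks, a carbon-nitrogen single bond becomes a double bond and a carbon-nitrogen double bond becomes a single bond; the class of this step holds steps that start from two molecules, taken from a public data set and computed anew, that share one pattern of such changes with it. The class takes in which changing bonds share an atom and leaves out all else in a structure; in size the members go up to 9 non-hydrogen atoms. The imine `[CH2:2]=[N:4]C` has C2-N4 as its double bond, and the primary amine `C=C(C)[CH:3](C)[NH2:5]` carries two hydrogens on N5, of which H5 is one. H3-C3 breaks and C2-H3 forms; in the same step H5-N5 breaks and N4-H5 forms. Each hydrogen ends on an atom of the same element as the one it left. C3-N5 rises to a double bond and C2-N4 drops to a single bond. At the saddle point the reacting atoms form a ring of six atoms: C2, N4, H5, N5, C3 and H3. The products are `[H]/[N:5]=[C:3](/C)C(=C)C`, whose new C3-N5 double bond stands next to the carbon-carbon double bond, and dimethylamine `C[NH:4][CH3:2]`, in which C2 is now a second methyl group on N4. Gas phase, electronic energies, barriers from the separated molecules; the geometries come from B3LYP-D3(BJ)/def2-SVP. This step's barrier reads 32.8 kcal/mol at B3LYP/def2-SVP and 26.1 kcal/mol at B3LYP-D3(BJ)/def2-SVP, a move by -6.7 kcal/mol. Over 33 steps of the class, computed alike, that change has a median of -5.6 kcal/mol; its middle eight tenths run from -6.7 kcal/mol to -4.8 kcal/mol: this step lies at the lower edge of that span. The rule to carry over to a next step of this class computed alike: barrier at B3LYP/def2-SVP plus the class's median gives the barrier at B3LYP-D3(BJ)/def2-SVP, within 1.1 kcal/mol for eight of ten or more of the steps counted. Taken as it is, this step's barrier at B3LYP/def2-SVP misses the one at B3LYP-D3(BJ)/def2-SVP by 6.7 kcal/mol; with the median added the sum reads 27.2 kcal/mol and misses by 1.1 kcal/mol: within the allowance. This step is one of the 33 steps counted.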